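The question is which bonds change in `c1(cc(ccc1)[C@@H]1NN=C(C1)c1ccc2ccccc2[c:8]1[O-:4])OC.[CH3:9][Cl:6]>>c1c(OC)cccc1[C@@H]1NN=C(C1)c1[c:8]([O:4][CH3:9])c2ccccc2cc1.[Cl-:6]`, what the transition state looks like and how high the barrier is.

O4 carries the formal negative charge of the substrate and sits on C8, a carbon of the naphthalene ring system. The ring carbon next to C8 bears a ring with a carbon-nitrogen double bond. C9 is the carbon of the chloromethane, and it carries three hydrogens and Cl6. In the drawn product O4 is bonded to both C8 and C9, and Cl6 stands alone as chloride. O4-C9 forms and C9-Cl6 breaks. The drawing shows a substitution of halide by an aryloxide.

The forecaster pictured the oxygen attacking the methyl carbon from behind the carbon-chlorine bond. It reasoned that this oxygen was a much weaker nucleophile than a bare alkoxide. The forecaster argued that its charge was spread into the naphthalene rings and further into the neighbouring carbon-nitrogen double bond. That conjugation would be partly given up when the oxygen committed its charge to the new bond. The barrier should then lie somewhat above that of simple phenoxide. The forecaster expected a fairly balanced transition state, with the carbon-chlorine bond clearly stretched and the new oxygen-carbon bond well above its final length.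

Now the geometries. The computation yields C9-Cl6 at 1.80 Å in the path's first minimum and O4-C9 at 1.45 Å at the product end of the path. The optimised saddle point has 1.99 Å for O4-C9 and 2.26 Å for C9-Cl6 in the transition structure. For the bond to oxygen, the forecast of 1.97 Å for O4-C9 was 0.02 Å too short. The guess of 2.17 Å for C9-Cl6 came out 0.09 Å too short.

How far have the bonds changed at the transition state? GFN2-xTB yielded charges and Wiberg bond orders. The saddle point carries O4-C9 with a bond order of 0.36 at the saddle and C9-Cl6 with a bond order of 0.50. The oxygen's link to the naphthalene ring appears with C8-O4 with a bond order of 1.30.

Which partner supplies the electrons? The substrate has given up charge at the saddle point, and the chloromethane has taken up charge at the transition state.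

How high is the step? Both geometries and energies were taken from OrbMol v2, which is a neural network potential. Numbers mean gas-phase electronic energy, counted from the two partners' complex, unless said otherwise. The step has a barrier of 18.0 kcal/mol. The blind guess of 18.0 kcal/mol for the barrier came out right to the printed digit. The barrier comes from one starting conformer. The potential approximates ωB97M-V in def2-TZVPD.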